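`CC(C)(c1c(F)c(F)c(F)c(F)c1F)[CH:1]=[O+:6][BH3-:4]`

As drawn, the reacting carbon C1 carries one hydrogen and is joined to a quaternary carbon that bears two methyl groups and a pentafluorophenyl ring, and the step reads `CC(C)(c1c(F)c(F)c(F)c(F)c1F)[CH:1]=[O+:6][BH3-:4]>>CC(C)(c1c(F)c(F)c(F)c(F)c1F)[CH2:1][O:6][BH2:4]`. The step drawn here, read from left to right, is a hydride shift from boron to carbon in the Lewis adduct of a borane and a carbonyl compound.

The reactant is a single molecule in which C1 is doubly bonded to O6. O6 carries a formal positive charge and is singly bonded to B4. B4 carries a formal negative charge and holds three hydrogens, one of which is the named H4. The two formal charges stand on neighbouring atoms, and the molecule as a whole is neutral as drawn. The aromatic part is a six-membered ring with a fluorine on each of the five carbons that do not carry the quaternary centre. Every atom of that ring, both methyl groups and the quaternary carbon appear unchanged on the two sides of the arrow.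

The changes are confined to C1, O6, B4 and H4. Both B4 and C1 are bonded to O6 in the reactant, so H4 passes between the two ends of a three-atom chain, and no other molecule takes part as drawn. The B4-H4 bond breaks and the new H4-C1 bond forms. The C1-O6 bond drops to a single bond. The B4-O6 bond is drawn as a single line on both sides.

What is new in the product is the second hydrogen on C1, which now stands as a methylene carbon between the quaternary carbon and O6; O6 and B4 are both formally neutral, and B4 bears two hydrogens.

Electronic energies in the gas phase, barriers from the reactant at its lowest located minimum; both levels on geometries from B3LYP-D3(BJ)/def2-SVP. Between B3LYP-D3(BJ)/def2-SVP and ωB97M-V/def2-TZVP this step's barrier moves by -2.0 kcal/mol: from 16.2 kcal/mol to 14.2 kcal/mol. Eight of ten of the 30 steps of its class computed alike show a move between -2.8 kcal/mol and -0.9 kcal/mol, with a median of -1.6 kcal/mol: this step lies inside that span. A next step of this class computed alike: its barrier at B3LYP-D3(BJ)/def2-SVP plus the class's median, give or take 1.2 kcal/mol, is what to expect at ωB97M-V/def2-TZVP: it held in eight of ten or more of these steps. On this step itself 16.2 kcal/mol with the median added gives 14.6 kcal/mol, 0.4 kcal/mol from the 14.2 kcal/mol at ωB97M-V/def2-TZVP: within that allowance.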